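Notes to self on the ring opening of `[H]/N=[C:2]1\[N-:6][N:4](C)[N@H+:7]1C`. Start with the bonds. N7-N4 breaks; that is the only bond that is cut, and nothing new forms. In the drawings N6-N4 rises to a double bond, and the rest is a matter of redistributing what the ring held.

Reading the reactant as drawn: C2, N6, N4 and N7 make up a ring of four atoms. C2 carries the exocyclic imine nitrogen. N6 bears the formal negative charge, N7 bears the formal positive charge along with a hydrogen and a methyl group, and N4 has the other methyl group. The product `[H]/N=[C:2](\[N:6]=[N:4]\C)[NH:7]C` is an open chain with no formal charges left: N7 stays on C2 as a methylamino group, and N6 and N4 become an azo unit still attached to C2. The whole step is `[H]/N=[C:2]1\[N-:6][N:4](C)[N@H+:7]1C>>[H]/N=[C:2](\[N:6]=[N:4]\C)[NH:7]C`. At the saddle point the reacting atoms form a ring of four atoms.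

The saddle point and the minima on both sides of it were optimised at one level only, and every other level is a single point on those same structures. Convention for what comes next: the level is B3LYP-D3(BJ)/def2-SVP in the gas phase and the energies are given in electronic energy, unless something else is named; a barrier is counted from the minimum at the reactant end of the path.

Questions to carry along. How high is the barrier for cutting one bond between two nitrogens in this charged ring? How much energy comes back once the chain is open? And how does each answer read at the other levels?

Starting with the geometry's own level, the calculation finds a barrier of 9.3 kcal/mol in electronic energy above the minimum at the reactant end of the path at B3LYP-D3(BJ)/def2-SVP in the gas phase. The opening to the chain comes with a -59.4 kcal/mol reaction energy in electronic energy between the minima at the two ends of the path at B3LYP-D3(BJ)/def2-SVP in the gas phase.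

Next, the same method minus its dispersion term, same basis set. The single points yield a barrier of 8.8 kcal/mol in electronic energy above the minimum at the reactant end of the path at B3LYP/def2-SVP//B3LYP-D3(BJ)/def2-SVP in the gas phase. For the end-to-end energy I note a -60.9 kcal/mol reaction energy in electronic energy between the minima at the two ends of the path at B3LYP/def2-SVP//B3LYP-D3(BJ)/def2-SVP in the gas phase. On what the term itself does: at B3LYP-D3(BJ)/def2-SVP, in electronic energy, the D3(BJ) dispersion term moves the barrier, counted from the minimum at the reactant end of the path, by 0.5 kcal/mol, which counts as about the same.

Then the third level of the set. Here the step has a barrier of 13.7 kcal/mol in electronic energy above the minimum at the reactant end of the path at ωB97M-V/def2-TZVP//B3LYP-D3(BJ)/def2-SVP in the gas phase. The two minima are separated by a -55.7 kcal/mol reaction energy in electronic energy between the minima at the two ends of the path at ωB97M-V/def2-TZVP//B3LYP-D3(BJ)/def2-SVP in the gas phase. Set against the geometry's own level, in electronic energy in the gas phase, the change from B3LYP-D3(BJ)/def2-SVP to ωB97M-V/def2-TZVP//B3LYP-D3(BJ)/def2-SVP raises the barrier, counted from the minimum at the reactant end of the path, by 4.4 kcal/mol.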